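Question: for the step `FC(F)[C:5](C(F)F)=[O+:8][O-:4].Clc1ccccc1C[OH:9]>>FC(F)[C:5](C(F)F)([O:8][OH:4])[O:9]Cc1ccccc1Cl`, which bonds change, what does the transition state look like, how high is the barrier, and where does the step end?

C5-O9 and O4-H9 have to form, O9-H9 has to break, and C5-O8 drops to a single bond. As drawn, from left to right, this step is an addition of the O-H bond of a single water or alcohol molecule across a carbonyl oxide, computed in the gas phase. Partner A is `[O-:4][O+:8]=[C:5](C(F)F)C(F)F`, which bears O4, C5 and O8, and partner B is `[OH:9]Cc1ccccc1Cl`, which bears H9 and O9.

In partner A, C5 carries two difluoromethyl groups and a double bond to O8. O8 bears the formal positive charge, and O4, bonded to O8, bears the formal negative charge. In partner B, O9 holds H9 and stands on a methylene group joined to a chlorinated benzene ring. H9 has to travel from O9 to O4, and O9 ends up on C5, so the product carries O9 and the chain of O8, O4 and H9 on the same carbon. Both formal charges of partner A are gone in the product as drawn.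

By bond order is meant the Wiberg bond order in the IAO basis, by charge the IAO charge, at B3LYP-D3(BJ)/def2-SVP. Three questions are now open. How long are the changing bonds at the transition state? How far has each come? Which partner gives electrons?

The optimised saddle point has C5-O9 at 2.09 Å and O4-H9 at 1.59 Å and O9-H9 at 1.03 Å at the transition state. The path starts with an O9-H9 distance of 0.98 Å at the reactant end of the path and finishes with a C5-O9 distance of 1.38 Å at the product end of the path and an O4-H9 distance of 0.97 Å.

At the saddle point, the two new bonds stand at a C5-O9 bond order of 0.28 at the transition state and an O4-H9 bond order of 0.20, while the bond to be broken keeps an O9-H9 bond order of 0.68. Within partner A there is a C5-O8 bond order of 1.43. Measured against the whole path, C5-O9 has made 25% of its change in bond order, and O4-H9 has made 14% of its change in bond order. O9-H9 has made 14% of its change in bond order, and O4-H9 and O9-H9 are about equally far along at the transition state. The three forming and breaking bonds have made 18% of their change in bond order on average at the transition state, and the transition state is early.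

On the flow of electrons, partner B has given up 0.10 e of charge at the transition state, and partner A has taken up 0.10 e of charge at the transition state. The atom that attacks C5 is O9, with O9 with a charge of -0.55 e at the reactant end of the path and O9 with a charge of -0.46 e at the transition state.

Energies come next, and from here on energies are given in free energy (harmonic, 1 M) at ωB97M-V/def2-TZVP//B3LYP-D3(BJ)/def2-SVP in the gas phase and a barrier is counted from the separated molecules, unless something else is named. What does it cost to bend each partner into shape? The electronic distortion energy of partner B at B3LYP-D3(BJ)/def2-SVP in the gas phase, 2.9 kcal/mol, is smaller than that of partner A, 12.6 kcal/mol. Between the bent partners, the calculation finds an electronic interaction energy of -28.8 kcal/mol between the two distorted partners at the transition state at B3LYP-D3(BJ)/def2-SVP in the gas phase.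

How high is the step, and where does it end? The computed step has a 4.6 kcal/mol barrier at ωB97M-V/def2-TZVP//B3LYP-D3(BJ)/def2-SVP in the gas phase, in free energy (harmonic, 1 M), above the separated molecules. Its end is given by a reaction energy of -45.2 kcal/mol at ωB97M-V/def2-TZVP//B3LYP-D3(BJ)/def2-SVP in the gas phase, in free energy (harmonic, 1 M), between the separate, relaxed molecules of the two sides.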